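The question is what this step does to its bonds and what barrier it carries: `CC[C:7]1=[CH:4][C@H:3](C)[O:8]1>>CC[C:7](/[CH:4]=[CH:3]/C)=[O:8]`. An ethyl group sits on C7 and a methyl group on C3, and C4 between them bears one hydrogen. C3 also bears one hydrogen, and it is the one stereocentre of `CCC1=C[C@H](C)O1`, drawn with a defined configuration. The step drawn here, read from left to right, is a four-electron ring opening of a 2H-oxete.

The reactant is a neutral four-membered ring of three carbons and one oxygen, with the ring atoms in the order C7, C4, C3, O8. The ring holds one double bond, between C7 and C4. O8 joins C3, a saturated carbon, to C7, an alkene carbon. Both sides of the reaction have the same six carbons, ten hydrogens and one oxygen, and the step is an isomerisation of a neutral molecule with no partner. All four ring bonds change, and no bond forms between atoms that were unbonded. O8-C3 breaks, which opens the ring. O8-C7 rises to a double bond, C4-C3 rises to a double bond, and C7-C4 drops to a single bond. The ethyl and methyl groups stay on their carbons, and no hydrogen changes place. The product `C/[CH:3]=[CH:4]/[C:7](=[O:8])CC` is an open chain with a new ketone carbonyl at C7 and a new carbon-carbon double bond at C3 and C4, and C3 has lost its stereocentre. The methyl group on C3 and the carbonyl carbon C7 are drawn trans across that double bond.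

On geometries from B3LYP-D3(BJ)/def2-SVP throughout: electronic energies in the gas phase, with barriers from the reactant at its lowest located minimum. Between M06-2X/def2-TZVP and ωB97M-V/def2-TZVP this step's barrier moves by -2.8 kcal/mol: from 29.1 kcal/mol to 26.3 kcal/mol. The class's own record, 206 steps computed alike: a median move of -2.7 kcal/mol, eight of ten from -3.1 kcal/mol to -2.3 kcal/mol: this step lies inside that span. Add the class's median to a barrier at M06-2X/def2-TZVP: in eight of ten or more of these steps the sum lay within 0.4 kcal/mol of the barrier at ωB97M-V/def2-TZVP; on a next step of the class allow for as much. For this step the sum is 26.4 kcal/mol and the barrier at ωB97M-V/def2-TZVP 26.3 kcal/mol: 0.1 kcal/mol apart, within the allowance; with nothing added the two barriers lie 2.8 kcal/mol apart; this step is one of the 206 steps counted.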